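In `CC(C)[C@@:8]1(C(F)(F)F)[CH2:4][C:7](=O)[O:9]1>>CC(C)[C:8](C(F)(F)F)=[O:9].O=[C:7]=[CH2:4]`, an isopropyl group and a trifluoromethyl group both sit on C8, which is drawn as a stereocentre, while C4 is a methylene carbon and C7 bears a carbonyl oxygen. The step drawn here, read from left to right, is a [2+2] cycloreversion of a beta-lactone to a ketene and a carbonyl compound. The one molecule on the left is a four-membered ring closed by C8, C4, C7 and O9, with O9 as the ester oxygen of the lactone. The right side holds two molecules. One is a ketone, with C8 as its carbonyl carbon and O9 as its carbonyl oxygen, and the isopropyl and trifluoromethyl groups are the two substituents on that carbonyl carbon. The other is the ketene, with C4 as its methylene end, C7 as its central carbon and the former lactone carbonyl oxygen at its far end. Two bonds of the ring break: C4-C8 and O9-C7. No bond appears between atoms that were unbonded on the left. Instead, C4-C7 rises to a double bond, and C8-O9 rises to a double bond. On the right, C8 is no longer a stereocentre. Reaction energies are differences between the separate, relaxed molecules of the two sides; the comparison is of electronic energies in the gas phase; both levels are run on one set of geometries, from B3LYP-D3(BJ)/def2-SVP. This step's reaction energy reads 27.1 kcal/mol at B3LYP/def2-SVP and 33.0 kcal/mol at B3LYP-D3(BJ)/def2-SVP; that is a shift of +5.9 kcal/mol. Within the class, over 167 counted steps, the shift has its median at +5.4 kcal/mol; +3.8 kcal/mol to +6.6 kcal/mol holds eight of ten; this step is among those counted and lies inside that span. With a further step of this class in hand, add 5.4 kcal/mol to its reaction energy at B3LYP/def2-SVP to estimate the one at B3LYP-D3(BJ)/def2-SVP, give or take 1.6 kcal/mol, that span's farthest reach from its median; such a margin covers the move from one level to the other and says nothing of the error left at the second. For this step the rule yields 27.1 kcal/mol plus 5.4 kcal/mol, that is 32.5 kcal/mol, where B3LYP-D3(BJ)/def2-SVP gives 33.0 kcal/mol; the two values lie 0.5 kcal/mol apart, inside the margin.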